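We begin with the rings: a benzene ring bearing a trifluoromethyl group is bonded directly to the benzene half of a benzimidazole, and from the carbon between the benzimidazole nitrogens an alkenyl arm runs out to a cyclohexane ring. On the board we put up `FC(F)(F)c1ccccc1-c1ccc2[nH]c(/C=[CH:4]/[C:3]3([CH3:7])[CH2:5][CH2:8][C:6]([F:1])([F:9])[CH2:2][CH2:10]3)nc2c1`. The atoms that move are the cyclohexane ring itself, C3-C10-C2-C6-C8-C5, which closes through the bond C5-C3. What happens here is a cyclohexane ring leaving its chair. C3 carries the methyl carbon C7 and the arm beginning at C4, and C6, across the ring, carries the fluorines F1 and F9. OrbMol v2 (a neural network potential) yielded the energies and structures. Now we mark the groups on our sketch of the ring. C7 on C3 is axial, C4 on C3 is equatorial, F9 on C6 is equatorial and F1 on C6 is axial in the starting chair. A chair with an axial group need not be the lower of the ring's two chairs.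

The forecaster, seeing only the drawing and the motion, took the plain unsubstituted cyclohexane ring as a baseline, with its half-chair-like barrier and its twist-boat above the chair. At C6 the forecaster reasoned that the two fluorines, though small, widened the angle between their ring neighbours and cheapened eclipsing around that carbon, which pointed to a slightly lower barrier if the flattened region lay near C6. At C3 the axial methyl C7 seemed to suffer gauche contacts with ring carbons, syn-axial contacts with hydrogens on C8 and around C2, and a weak contact with axial F1 across the ring (this last was a mistake, as C7 and F1 lie on opposite faces of the chair), and leaving the chair promised to relieve part of that strain and make the twist-boat less costly than in the parent. Against this the forecaster set the quaternary carbon, where either substituent had to pass a ring hydrogen during eclipsing, which offset some of the gain. The alkenyl arm, conjugated with the benzimidazole and remote, was taken to rotate out of the way, and the trifluoromethylphenyl end to be a spectator. The forecaster therefore settled on a barrier slightly below the parent value and an end point slightly below the parent as well.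

Now we turn to the calculation. The potential stands in for ωB97M-V/def2-TZVPD. We follow the ring atom by atom along the path. A chair stands at the start and a boat-like form at the end. The ring's puckering amplitude moves from 0.55 Å through 0.57 Å at the top of the barrier to 0.72 Å. Counting starts at the first minimum, with gas-phase electronic energy. The climb out of the chair takes a 10.1 kcal/mol barrier. A single starting conformer underlies the barrier. The forecast of 10.0 kcal/mol for the barrier came out 0.1 kcal/mol too low. Counted from the start, the final form is 6.9 kcal/mol higher. The guess for end minus start, 4.6 kcal/mol, lay 2.3 kcal/mol too low. On the board we add a barrier of 3.2 kcal/mol for the way back. This is the first leg of a ring inversion; the way on to the other chair was not computed.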